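Which bonds does the step `CCCC[N+:9]([B-:7](F)(F)[CH2:4][CH:5]=[CH2:8])=[CH2:6]>>CCCC[N:9]([B:7](F)F)[CH2:6][CH2:8][CH:5]=[CH2:4]` make and break, and what is the molecule on each side?

In the left-hand molecule, `[CH2:8]=[CH:5][CH2:4][B-:7](F)(F)[N+:9](=[CH2:6])CCCC`, boron B7 holds two fluorine atoms and an allyl group, attached through its methylene carbon C4. The allyl chain runs C4, C5, C8, with its double bond between C5 and C8 and with C8 as its terminal methylene. A butyl chain stands on nitrogen N9, and a methylene carbon, C6, is tied to N9 by a double bond. The drawing gives N9 a positive formal charge and B7 a negative one, on one and the same molecule. Hydrogen is the one kind of atom that C6 and C8 carry as substituents.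

As drawn, from left to right, this step is a transfer of the allyl group from boron to the imine carbon within the adduct of an allylborane with an imine, over a ring of six, giving an aminoborane.

The new bond is C8-C6, which joins the terminal methylene of the allyl group to the imine carbon. C4-B7 breaks in the same step, and C4 ends up as a terminal methylene. C5-C4 rises to a double bond. C8-C5 drops to a single bond, and N9-C6 drops to a single bond as well. The right-hand side is again a single molecule, `[CH2:4]=[CH:5][CH2:8][CH2:6][N:9](CCCC)[B:7](F)F`, and it has no formal charges. In it, a chain of four carbons, C6, C8, C5 and C4, stands on N9, with its double bond between C5 and C4. Boron B7 has three bonds in place of four.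

The two reaction energies told here are taken between the reactant and the product, each at its lowest located minimum, as the product side's energy less the reactant side's; the class is one in which one molecule becomes another; the geometries, the harmonic frequencies and the energies all come from one level, B3LYP-D3(BJ)/def2-SVP in the gas phase. This step's reaction energy: -22.4 kcal/mol in electronic energy, -20.5 kcal/mol with zero-point energy; the correction is +1.9 kcal/mol. Zero-point energy is what vibrations hold even at absolute zero; no molecule is gained or lost here, so the correction reflects stiffer or softer vibrations, not more or fewer of them. Across all classes, over 14,077 computed steps in which one molecule becomes another (none larger than 26 non-hydrogen atoms), the corrections centre on a median of 0.0 kcal/mol, with four in five between -0.9 kcal/mol and +1.8 kcal/mol; so a step of no known class is estimated by its electronic reaction energy unchanged, with 1.8 kcal/mol as the margin. +1.8 kcal/mol is the median correction of 42 counted steps of this one class; four in five of them lie from +1.4 kcal/mol to +2.2 kcal/mol; this step's own correction lies inside that range. On a further step of the class the estimate of the reaction energy with zero-point energy is its electronic reaction energy plus 1.8 kcal/mol, give or take 0.4 kcal/mol (how far that range reaches from its median); the two margins come from how far the corrections scatter; the error of the level itself is in neither. Here the rule by the count of molecules leaves -22.4 kcal/mol as it stands, and the calculation gives -20.5 kcal/mol: a gap of 1.9 kcal/mol, outside that rule's margin of 1.8 kcal/mol. By the class's median, -22.4 kcal/mol plus 1.8 kcal/mol, the estimate for this step is -20.6 kcal/mol: a gap of 0.1 kcal/mol to the computed -20.5 kcal/mol, inside the class's margin of 0.4 kcal/mol; the nearer estimate is the class's.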